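I start at the reactant end, with every bond as drawn. I have two molecules. One is `N[C:8](O)=[CH2:3]`, an alkene whose carbon C8 carries an amino group and a hydroxyl group, with C3 as its methylene end. The other is `C[CH:2](C)[CH3:9]`, an alkane with H2 on the central carbon C2 and H9 on the neighbouring methyl carbon C9.

Now I look at where it ends. The products are `C[C:2](C)=[CH2:9]` and `N[CH:8](O)[CH3:3]`. I read off the changes one by one. C8-H2 forms. C3-H9 forms. H2-C2 breaks. H9-C9 breaks. That makes two bonds that form and two that break. The alkane hands over two hydrogen atoms from adjacent carbons. C2-C9 rises to a double bond. C8-C3 drops to a single bond. Two molecules go in, two come out, and the double bond has changed owner.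

I count the atoms involved: C8, H2, C2, C9, H9, C3. At the transition state the reacting atoms form a ring of six atoms.

My questions are these. Where do the four bonds to hydrogen stand near the start of the stretch in which the bonds change? Where on that stretch is the transition state? Do the bonds change in a single sweep, or does the path split into parts? How high is the barrier?

I need conventions before any number. For the energies, what follows is electronic energy at B3LYP-D3(BJ)/def2-SVP in the gas phase wherever nothing else is named, with each barrier counted from the complex of the two partners. For the bonds, bond orders are Wiberg bond orders in the IAO basis.

I go to the start of the stretch and look at the two hydrogen atoms, each between its old carbon and its new one. In the calculation, at 3% of the stretch of the path in which the bonds change the electronic energy at B3LYP-D3(BJ)/def2-SVP in the gas phase is 23.1 kcal/mol above the complex of the two partners, with C8-H2 at 1.80 Å (bond order 0.05), C3-H9 at 1.93 Å (0.05), H2-C2 at 1.08 Å (0.88), H9-C9 at 1.10 Å (0.91).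

Next I want the top. I ask where it lies on the stretch. By the computed path, the transition state lies at 48% of the stretch of the path in which the bonds change. As a verdict on its position, judged by how far the bond changes have come, the transition state is central.

I take the point of the path right beside it. What I watch there is again H2 between C2 and C8, and H9 between C9 and C3. There, at 49% of the stretch of the path in which the bonds change the electronic energy at B3LYP-D3(BJ)/def2-SVP in the gas phase is 55.8 kcal/mol above the complex of the two partners, with C8-H2 at 1.39 Å (bond order 0.44), C3-H9 at 1.29 Å (0.60), H2-C2 at 1.32 Å (0.48), H9-C9 at 1.51 Å (0.35).

Now the question of the shape of the change. I ask for the midpoint of each bond. For the two new bonds, C8-H2 reaches half of its change at 50% of the stretch of the path in which the bonds change, and C3-H9 reaches half of its change at 45% of that stretch. For the two old bonds, H2-C2 reaches half of its change at 50% of that stretch, and H9-C9 reaches half of its change at 45% of that stretch. On the shape as a whole, along the path the bonds change in one stage.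

That leaves the height. The saddle point of the optimised path stands for a barrier in electronic energy above the complex of the two partners at B3LYP-D3(BJ)/def2-SVP in the gas phase that comes to 56.1 kcal/mol. A single-point energy on the same geometries yields a barrier in electronic energy above the complex of the two partners at ωB97M-V/def2-TZVP//B3LYP-D3(BJ)/def2-SVP in the gas phase that comes to 63.1 kcal/mol.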